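The groups around the reacting atoms can be read from `c1ccc(cc1)Cn1c2C[CH:6]N(S(=O)(Cc3ccccc3)=O)Cc2nc1.[CH:5](C#N)=[CH2:3]>>c1cc(ccc1)CS(N1Cc2ncn(c2C[C@H:6]1[CH2:3][CH:5]C#N)Cc1ccccc1)(=O)=O`. C6 is the radical carbon of the substrate, bonded to a ring methylene and to the ring nitrogen that carries the sulfonyl group. In the acrylonitrile, C3 is the terminal methylene carbon and C5, its alkene partner, bears the cyano group. C6-C3 forms, and C3-C5 falls to a single bond, which places the radical on C5 next to the cyano group. The change drawn is an addition of a carbon radical to an alkene that bears an acceptor group.

The forecaster reasoned that a pi bond would be traded for a sigma bond and that the new radical would gain conjugation with the nitrile. The forecaster expected an early transition state with a long forming bond. The forecaster reasoned that the cyano group should lower the acceptor orbital of the alkene and that the radical next to nitrogen should be nucleophilic. The forecaster thought that the sulfonyl group would weaken this polar help and also lessen the stabilisation of the radical, with the two effects partly cancelling. The forecaster assumed that the two partners would be bound to each other in the gas phase, and that part of this binding would be lost at the transition state, which should raise the apparent barrier.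

The reactant side shows C3-C5 measuring 1.33 Å at the start of the path. The saddle point has C6-C3 at 2.28 Å at the transition state and C3-C5 at 1.36 Å in the transition structure. The guess of 2.32 Å for C6-C3 is 0.04 Å longer than the calculated value. The product side shows a C6-C3 distance of 1.55 Å at the end of the path and C3-C5 at 1.49 Å at the end of the path.

Behind energies and geometries stands a neural network potential, OrbMol v2. Now the energies: gas-phase electronic energy is meant, counted from the complex of both partners. The calculation returns a 2.5 kcal/mol barrier for this step. The blind forecast of 7.5 kcal/mol for the barrier lies 5.0 kcal/mol over the calculated value. The overall balance of the step is a -24.6 kcal/mol reaction energy, between the two end minima. The barrier is counted from a single conformer and arrangement of the partners, and a lower one may exist. The potential approximates ωB97M-V/def2-TZVPD.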